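Let us take this case from the drawings alone. You have two molecules: `CC[C:7](C)=[N+:6]=[N-:4]` and `CO[C:3]#[CH:1]`. What sits on the reacting atoms? In the diazo compound, C7 carries an ethyl group and a methyl group and is joined by a double bond to N6, which bears the formal positive charge. The terminal nitrogen N4 bears the formal negative charge. In the alkyne, C3 carries the methoxy group through its oxygen, and C1 carries only a hydrogen.

Now look at the product, `CC[C@:7]1(C)[N:6]=[N:4][C:3](OC)=[CH:1]1`. It holds a five-membered ring. C7 is joined to C1, and N4 is joined to C3, so two bonds form: C7-C1 forms and N4-C3 forms. The drawn structures show two further changes. C7-N6 drops to a single bond. C1-C3, drawn triple in the alkyne, is drawn double in the ring. C7 ends up with four different neighbours, so it is a stereocentre in the product. At the transition state the reacting atoms form a ring of five atoms.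

What is left open? Three things. How high is the barrier? Where along the path does the transition state lie? And where do the two new bonds stand at each point we visit?

Two conventions are needed once. On bonding, the bond orders are of Wiberg's kind, in the IAO basis and the charges are IAO charges. On energy, what follows is electronic energy at B3LYP-D3(BJ)/def2-SVP in the gas phase wherever nothing else is named, with each barrier counted from the complex of the two partners.

Start at the reactant end and look at the two gaps that have to close, carbon to carbon and nitrogen to carbon. In the calculation, at 2% of the stretch of the path in which the bonds change the electronic energy at B3LYP-D3(BJ)/def2-SVP in the gas phase is 10.2 kcal/mol above the complex of the two partners, with C7-C1 at 2.57 Å (bond order 0.06), N4-C3 at 2.74 Å (0.05).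

Where is the top of the path? Follow the same two distances onward, and you find that at 26% of that stretch the energy is 15.6 kcal/mol, with C7-C1 at 2.26 Å (bond order 0.27), N4-C3 at 2.47 Å (0.20). Is that the saddle point? Yes: the transition state comes at 26% of the stretch of the path in which the bonds change. On its position, judged by how far the bond changes have come, the transition state is early. The computed path has a barrier in electronic energy above the complex of the two partners at B3LYP-D3(BJ)/def2-SVP in the gas phase that comes to 15.6 kcal/mol. Single-point energies on the same geometries yield a barrier in electronic energy above the complex of the two partners at ωB97M-V/def2-TZVP//B3LYP-D3(BJ)/def2-SVP in the gas phase that comes to 17.3 kcal/mol.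

Does the path pause anywhere, or hold an intermediate? According to the computed profile, the path has a single stage.

How far along is each new bond when it reaches the midpoint of its own change? For the carbon-carbon bond, C7-C1 is half changed at 40% of the stretch of the path in which the bonds change. For the nitrogen-carbon bond, N4-C3 is half changed at 54% of that stretch.

Last, move toward the product end and look once again at the two new bonds of the ring and at the energy. There, at 77% of the stretch of the path in which the bonds change the electronic energy at B3LYP-D3(BJ)/def2-SVP in the gas phase is 28.7 kcal/mol below the complex of the two partners, with C7-C1 at 1.64 Å (bond order 0.93), N4-C3 at 1.88 Å (0.75).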